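Let us begin with what the forecaster could see, and what it could not. It had the structures, the bonds that change, the level and the medium, and it saw no number from the calculation. You get the same view, so look at the reaction as drawn: `c1c(ccc(c1C)C1C[C@@H](Sc2c(ccc(OC)c2)N=1)[C:4]([O-:5])=O)F.[CH3:2][Br:1]>>C1(c2ccc(cc2C)F)=Nc2c(cc(OC)cc2)S[C@@H]([C:4](=O)[O:5][CH3:2])C1.[Br-:1]`. The drawing shows a displacement of halide from an alkyl halide by a carboxylate. Now read the labels with me. O5 sits on the carboxylate group, whose carbon is C4, and C2 is the methyl carbon that carries Br1. Which bonds change? O5-C2 forms and C2-Br1 breaks.

What would somebody reason from these drawings alone? The forecaster pictured a one-step backside displacement at a methyl carbon with no substituents. It reasoned that the oxygen could point outward from the ring with little cost to the approach. The forecaster judged the carboxylate a good nucleophile, and it expected a clearly exergonic step because bromide is a much weaker base. It expected a transition state somewhat early, since a delocalised carboxylate should be only moderately reactive. From that picture the forecaster guessed a length for each of the two changing bonds. For the barrier it reasoned from comparable anion displacements on bromomethane, and it thought that lost low-frequency freedom would add to that figure in free energy.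

Now to the calculation. Behind the structures and energies stands a neural network potential named OrbMol v2. Counting starts at the complex of both partners, in gas-phase free energy (Grimme's treatment of low modes, 1 atm and 298 K), if nothing else is said.

Take C2-Br1. The reactant has C2-Br1 at 1.96 Å at the reactant end. Compare C2-Br1 measuring 2.38 Å at the saddle. The guess of 2.29 Å for C2-Br1 lay 0.09 Å too short.

And the new bond? The product has O5-C2 of length 1.44 Å at the path's product end. Set beside that, you have an O5-C2 separation of 2.01 Å at the saddle. The guess of 2.01 Å for O5-C2 was right to the printed digit.

Lengths are one measure, and you can also ask what the bonding looks like. GFN2-xTB provided the Wiberg bond orders and the charges. In those terms the structure has O5-C2 with a bond order of 0.31 in the transition structure and C2-Br1 with a bond order of 0.59. On the carboxylate side of O5 you find C4-O5 with a bond order of 1.38. For the angle at C2 you read O5-C2-Br1 at 174° at the saddle point.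

How high is the climb? For this step the computation returns a 14.6 kcal/mol barrier. The blind forecast of 13.0 kcal/mol for the barrier turned out 1.6 kcal/mol too low. The path was followed from a single starting conformer. The potential approximates ωB97M-V with def2-TZVPD.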